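`c1(c(N(C)C(=O)c2ccc(-c3c(ccc([c:8]3)OC[CH:6]=[CH2:3])O)o2)c(ccc1)C)C`

A: The bonds to name are C6-C8 and C3-C6, in the step drawn as `c1(c(N(C)C(=O)c2ccc(-c3c(ccc([c:8]3)OC[CH:6]=[CH2:3])O)o2)c(ccc1)C)C>>Cc1cccc(c1N(C(c1ccc(-c2[c:8]3[C@H:6]([CH2:3])COc3ccc2O)o1)=O)C)C`. C6-C8 forms, and C3-C6 drops to a single bond.

B: Does any bond break outright?

A: No. C6-C8 is the one new bond. In the reactant the unpaired electron stands on C8; in the product it stands on C3, a methylene end.

B: What surrounds the reacting atoms?

A: C8 lies in the benzene ring, between the carbon bearing the allyl ether oxygen and the carbon bearing the furan ring. C6 carries a hydrogen, C3 and the methylene group bound to that oxygen.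

A: The drawing shows a five-membered ring closure by an aryl radical on an allyl group.

B: That leaves two questions. How close must C8 come to C6 at the saddle, and how much has C3-C6 changed there?

A: The transition state shows C6-C8 at 2.33 Å at the saddle.

B: And C3-C6?

A: Side by side, the computation yields a C3-C6 separation of 1.33 Å at the path's start, a C3-C6 distance of 1.34 Å in the transition state and a C3-C6 distance of 1.49 Å at the product end of the path.

B: And the new bond?

A: The computed structure has C6-C8 at 1.53 Å at the product end of the path.

B: What is the barrier, then?

A: For the energies, the scale is gas-phase electronic energy, from the path's first minimum. Both geometries and energies rest on OrbMol v2 (a neural network potential). The computation gives a barrier of 1.6 kcal/mol. The path was followed from a single starting conformer.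

B: Where does the step finish?

A: The computed step has a reaction energy that comes to -33.4 kcal/mol between the path's two minima. The potential stands in for ωB97M-V/def2-TZVPD.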